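Study notes on this one step, for when I come back to it.

Groups first. In `C[CH:3]=[N+:4]=[N-:6]`, C3 bears a methyl group and one hydrogen, and C3 is double-bonded to N4, which has the formal plus charge. N6 is the terminal nitrogen and has the formal minus charge. In `CO/[CH:1]=[CH:2]/C`, C1 and C2 are joined by the double bond; C1 bears a methoxy group and one hydrogen, and C2 bears a methyl group and one hydrogen. So each alkene carbon has one substituent, and the two substituents differ: oxygen on C1, carbon on C2.

The product as drawn is `CO[C@H:1]1[C@H:3](C)[N:4]=[N:6][C@@H:2]1C`. It has a five-membered ring of three carbons and two nitrogens. Reading round it: C1, C3, N4, N6, C2 and back to C1. The methoxy group stays on C1, and the methyl groups stay on C3 and C2. C1, C2 and C3 are all drawn as stereocentres.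

The step drawn here, read from left to right, is a 1,3-dipolar cycloaddition of a diazo compound to an alkene.

Two bonds form: C3-C1 and N6-C2. So the carbon of the diazo compound ends up on the methoxy-bearing carbon, and the terminal nitrogen ends up on the methyl-bearing carbon. C3-N4 drops to a single bond, and C1-C2 drops to a single bond. N4 and N6 are drawn doubly bonded on both sides of the arrow.

For the numbers: what follows is electronic energy at B3LYP-D3(BJ)/def2-SVP in the gas phase, with each barrier counted from the complex of the two partners, wherever nothing else is named. The bond orders are of Wiberg's kind, in the IAO basis.

Now the path, from the reactant end. The pairs to watch are C3 with C1 and N6 with C2. 27% of the way along the stretch of the path in which the bonds change, the electronic energy at B3LYP-D3(BJ)/def2-SVP in the gas phase lies 20.2 kcal/mol above the complex of the two partners; C3-C1 measures 2.31 Å (bond order 0.23), N6-C2 measures 2.38 Å (0.19).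

Where does the transition state lie on that stretch? 37% of the stretch of the path in which the bonds change lies before the transition state.

How high does the energy stand at that transition state? The structure there carries a 21.6 kcal/mol barrier above the complex of the two partners, in electronic energy at B3LYP-D3(BJ)/def2-SVP in the gas phase. A second evaluation of it gives a 23.5 kcal/mol barrier above the complex of the two partners, in electronic energy at ωB97M-V/def2-TZVP//B3LYP-D3(BJ)/def2-SVP in the gas phase.

Taking C3-C1 and N6-C2 as a pair, how far have they come at the transition state? The two forming bonds have made 35% of their change in bond order at the transition state, on average: by that measure (under 40% early, over 60% late) it is early; where it lies on the way, in per cent of the stretch, is another measure.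

Next look again at C3-C1 and N6-C2. 98% of the way along the stretch of the path in which the bonds change, the electronic energy at B3LYP-D3(BJ)/def2-SVP in the gas phase lies 16.1 kcal/mol below the complex of the two partners; C3-C1 measures 1.60 Å (bond order 0.93), N6-C2 measures 1.66 Å (0.88). The path goes on beyond the point at 98% of that stretch: the energy there is still 8.0 kcal/mol above the minimum at the product end of the path. The step has a reaction energy of -24.1 kcal/mol between the minima at the two ends of the path, in electronic energy at B3LYP-D3(BJ)/def2-SVP in the gas phase. This step's reaction energy is better taken from ωB97M-V/def2-TZVP, which on the same geometries gives -33.1 kcal/mol.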